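`C[C:3](/[N:2]=[C:5](\C)N)=[C:7](N)N`

Four atoms, that is where I start: C3, N2, C5 and C7 make the ring in which the bonds change. The reaction as drawn is `C[C:3](/[N:2]=[C:5](\C)N)=[C:7](N)N>>C[C:3]1=[N:2][C:5](C)(N)[C:7]1(N)N`.

I read the left side. C3 carries a methyl group and has a double bond to C7. C7 carries two amino groups. C3 is also joined to N2 by a single bond. N2 has a double bond to C5. C5 carries a methyl group and an amino group. So the four atoms form an open chain, with C7 at one end and C5 at the other.

Now the right side. C7 and C5 are joined, so the chain has closed. I count the ring in the drawing: C3, N2, C5, C7. It is a four-membered ring. C3 carries its methyl group and has a double bond to N2. N2 has a single bond to C5. C7 keeps both amino groups. C5 keeps its methyl group and its amino group.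

That gives me the list of bonds. C7-C5 is the new bond. C7-C3 drops to a single bond. C3-N2 rises to a double bond. C5-N2 drops to a single bond. I have four bonds that change, and one of them is new. I count the double bonds in the drawings of the four atoms: two on the left, one on the right.

What is open? How high is the barrier? Where on the path does the transition state lie? How many stages does the path have? I settle these by walking the path.

I fix two conventions now. Barriers are counted from the minimum at the reactant end of the path; unless something else is named they are given in electronic energy, in the gas phase, at B3LYP-D3(BJ)/def2-SVP. The bond orders are of Wiberg's kind, in the IAO basis.

I walk from the reactant end and keep my eye on one distance, the gap between C7 and C5. That gap is where the ring closes. I stop on the climb and read it. At 27% of the stretch of the path in which the bonds change the electronic energy at B3LYP-D3(BJ)/def2-SVP in the gas phase is 34.2 kcal/mol above the minimum at the reactant end of the path, with C7-C5 at 2.36 Å (bond order 0.16).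

Now the top of the climb. Where does the transition state lie? The transition state comes at 53% of the stretch of the path in which the bonds change. What does the gap between C7 and C5 look like at that place? At 53% of the stretch of the path in which the bonds change the electronic energy at B3LYP-D3(BJ)/def2-SVP in the gas phase is 40.5 kcal/mol above the minimum at the reactant end of the path, with C7-C5 at 2.08 Å (bond order 0.42). I can place the saddle point now: judged by how far the bond changes have come, the transition state is central.

How high is it? The calculation gives a 40.5 kcal/mol barrier in electronic energy above the minimum at the reactant end of the path at B3LYP-D3(BJ)/def2-SVP in the gas phase. Right beside it I set a 39.2 kcal/mol barrier in electronic energy above the minimum at the reactant end of the path at ωB97M-V/def2-TZVP//B3LYP-D3(BJ)/def2-SVP in the gas phase.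

How many stages are there? The path has a single stage.

Past the top I read the same gap once more. I stop at the last point of the stretch in which the bonds change. At 100% of the stretch of the path in which the bonds change the electronic energy at B3LYP-D3(BJ)/def2-SVP in the gas phase is 26.1 kcal/mol above the minimum at the reactant end of the path, with C7-C5 at 1.64 Å (bond order 0.84). The point at 100% of that stretch is not the path's end: its energy stands 6.8 kcal/mol above the minimum at the product end of the path. Last comes a reaction energy of 19.3 kcal/mol in electronic energy between the minima at the two ends of the path at B3LYP-D3(BJ)/def2-SVP in the gas phase.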